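Which atoms and groups should I look at in this step, and what stands on each side of it?

Start with the groups at the reacting atoms in `C[C:7]1(C)[N:3]=[N:9][C:5](CC#N)(CC#N)[S:4]1>>C[C:7](C)=[S+:4][C-:5](CC#N)CC#N.[N:3]#[N:9]`: C7 carries two methyl groups, and C5 carries two cyanomethyl groups, each a methylene arm that ends in a cyano group.

The step drawn here, read from left to right, is a loss of dinitrogen from a 2,5-dihydro-1,3,4-thiadiazole to a reactive thiocarbonyl ylide, which goes on to a thiirane in the Barton-Kellogg olefination.

The molecule on the left is a five-membered ring. Its ring atoms are C7, N3, N9, C5 and S4, joined in that sequence and closed from S4 back to C7. A double bond joins N3 and N9. On the right stand two molecules. One is dinitrogen, `[N:3]#[N:9]`, made of N3 and N9. The other is the open chain `C[C:7](C)=[S+:4][C-:5](CC#N)CC#N`, in which S4 stands between C7 and C5, with a formal positive charge on S4 and a formal negative charge on C5; as a whole it is neutral. C7-N3 breaks, and N9-C5 breaks. N3-N9 rises to a triple bond, and C7-S4 rises to a double bond. The drawing has no bond between two atoms that were unbonded on the left. In the open chain, C7 has two methyl carbons and S4 as neighbours, and C5 has two methylene carbons and S4.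

The geometries come from B3LYP-D3(BJ)/def2-SVP and stay the same at both levels; the energies are electronic, in the gas phase; a reaction energy is the difference between the separate, relaxed molecules of the two sides.

This step's reaction energy reads 17.0 kcal/mol at B3LYP-D3(BJ)/def2-SVP and 6.4 kcal/mol at B3LYP-D3(BJ)/def2-TZVP; that is a shift of -10.6 kcal/mol.

Over 31 counted steps of this class, the median shift is -9.8 kcal/mol, with eight of ten between -10.9 kcal/mol and -8.9 kcal/mol; this step is among those counted and lies inside that span.

For a further step in this class, take 9.8 kcal/mol off the value at B3LYP-D3(BJ)/def2-SVP, and the result estimates its reaction energy at B3LYP-D3(BJ)/def2-TZVP, give or take 1.1 kcal/mol, that span's farthest reach from its median; the margin is on the shift between the two levels alone, not on how accurate either level is.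

This step by the rule: 17.0 kcal/mol less 9.8 kcal/mol comes to 7.2 kcal/mol; the calculation at B3LYP-D3(BJ)/def2-TZVP has 6.4 kcal/mol; 0.8 kcal/mol apart, inside the margin.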